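`FC(F)[C:6]#[N+:5][S-:2].C/[N:7]=[CH:8]/CC(F)(F)F>>C[N:7]1[C:6](C(F)F)=[N:5][S:2][C@@H:8]1CC(F)(F)F`

`[CH:6]#[N+:5][S-:2].C/[N:7]=[CH:8]/CC(F)(F)F>>C[N:7]1[CH:6]=[N:5][S:2][C@H:8]1CC(F)(F)F`

The two reactions shown share their class: either one, taken from left to right as drawn, is a 1,3-dipolar cycloaddition of a nitrile sulfide to an imine.

One group is changed from one reaction to the other: the difluoromethyl member has a difluoromethyl group on C6, and the hydrogen member has a hydrogen atom there. The left-hand side of each reaction holds two separate molecules. One is the nitrile sulfide, with C6 triple-bonded to N5, N5 bonded to S2, a formal positive charge on N5 and a formal negative charge on S2. The other is the imine, with a double bond N7-C8, a methyl group on N7 and a trifluoroethyl group on C8. The right-hand side of each reaction is one neutral molecule with a five-membered ring. That molecule has two bonds that the left-hand side lacks: C6-N7 and S2-C8. No bond is lost outright. C6-N5 is a triple bond on the left-hand side and a double bond on the right-hand side, and N7-C8 drops to a single bond. The formal charges on N5 and S2 are gone. The changed group stands on C6 on both sides, directly on an atom whose bonds change; on the right-hand side, C6 is a ring atom.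

Right-hand side less left-hand side, taken between the separate, relaxed molecules of the two sides: that is either member's reaction energy; lower means further towards the negative; at 1.0 kcal/mol or less apart, two reaction energies are too close to call; the reaction energies compared come from the single level B3LYP-D3(BJ)/def2-SVP, for the gas phase; reactants and products keep the structures optimised at B3LYP-D3(BJ)/def2-SVP, where their harmonic frequencies are computed as well; the conditions behind a free energy are an ideal gas at 1 atm for each molecule, and 298.15 K; a product that is one molecule has less free motion than the two reactants had, and only the free energy counts that loss of entropy.

For the reaction energy in electronic energy the calculation returns -49.8 kcal/mol for the difluoromethyl member and -44.8 kcal/mol for the hydrogen member: a difference of 5.0 kcal/mol, and the difluoromethyl member lies lower.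

In free energy the difluoromethyl member shows a reaction energy of -31.4 kcal/mol, the hydrogen member one of -28.2 kcal/mol, so that the difluoromethyl member lies 3.2 kcal/mol lower.

The hydrogen member's reaction energy less the difluoromethyl member's equals the energy of an exchange on paper, in which the hydrogen member's reaction runs forwards and the difluoromethyl member's backwards.

The step from electronic energy to free energy changes the reaction energy of the difluoromethyl member by +18.4 kcal/mol and that of the hydrogen member by +16.6 kcal/mol; with its sign, the difference is +5.0 kcal/mol before and +3.2 kcal/mol after the change, 1.8 kcal/mol apart.

From 56 reactions of this class 67 pairs were formed and counted: a pair's difference changes by a median of 0.6 kcal/mol, against 17.4 kcal/mol for a reaction energy alone, both as sizes; in eight pairs out of ten the change is 2.0 kcal/mol or less; a lower member is named in electronic energy in 51 pairs; in free energy that member stays lower in 47, gives way in none, and the call is too close in 4; this pair is part of that count.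

On a further pair from this class, no correction is applied: the difference in electronic energy is taken over in free energy, and eight times out of ten that misses by 2.0 kcal/mol or less; of the 51 ranked pairs the ranking survives in 47; the 0.6 kcal/mol of a difference compares with 17.4 kcal/mol for a reaction energy on its own: at least double; what is measured is the change of the kind of energy, not the error of the harmonic treatment.

This pair's own difference changes by 1.8 kcal/mol between the two settings, within the rule's 2.0 kcal/mol; in electronic energy as in free energy, the lower reaction energy belongs to the difluoromethyl member.

How often such an estimate holds was counted on some computed cases of the class; for further cases it may hold less often.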